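Bonds to be made and broken, by atom label, in the reaction `[BH3-:8][NH3+:4].C1COC(C[CH:2]=[O:3])O1>>[BH2:8][NH2:4].C1COC(C[CH2:2][OH:3])O1`: H4-O3 and H8-C2 form, H4-N4 and B8-H8 break. The step drawn here, read from left to right, is a transfer of two hydrogens from an amine borane to a carbonyl group. The amine borane is a single boron-nitrogen unit. B8 carries three hydrogens and a formal negative charge; N4 carries three hydrogens and a formal positive charge. H8 is one of the hydrogens on B8 and H4 is one of those on N4, so the two hydrogens that transfer start on neighbouring atoms. The carbonyl partner is an aldehyde. C2 carries one hydrogen, a double bond to O3 and a methylene group, and that methylene group is joined to the acetal carbon of a five-membered ring holding two oxygens and two further carbons. Neither the methylene group nor the ring carries a label, and none of their bonds changes in this step. H8 leaves B8 and lands on C2, the carbon end of the carbonyl group; H4 leaves N4 and lands on O3, its oxygen end. C2-O3 drops to a single bond. B8 and N4 are joined by a bond drawn single on both sides of the arrow. The products are two neutral molecules. In one, B8 and N4 each bear two hydrogens, and both formal charges are gone. The other is a primary alcohol: C2 bears two hydrogens, the former H8 being the new one, and O3 bears the former H4. On geometries from B3LYP-D3(BJ)/def2-SVP throughout: electronic energies in the gas phase, with barriers from the complex of the two partners. Counted from the separated molecules this step's barrier at B3LYP/def2-SVP is 1.2 kcal/mol: the two first bind to a complex 11.0 kcal/mol below them, and it is from that complex that the climb to the saddle point starts; so the barriers here count from it. Keep basis-set superposition in mind: with a double-zeta basis, partners that sit close use each other's basis functions, so the complex and the saddle point both come out a few kcal/mol too low relative to the separated molecules. This step's barrier reads 12.2 kcal/mol at B3LYP/def2-SVP and 11.4 kcal/mol at B3LYP-D3(BJ)/def2-SVP, a move by -0.8 kcal/mol. For that change the class's median is -1.3 kcal/mol over 155 steps computed alike; eight of ten lie between -2.3 kcal/mol and -0.7 kcal/mol; this step lies inside that span. In eight of ten or more of these steps the class's median, added to the barrier at B3LYP/def2-SVP, gave the barrier at B3LYP-D3(BJ)/def2-SVP to within 1.0 kcal/mol: on a next step of the class computed alike allow for that much. For this step too the sum came within the allowance: 10.9 kcal/mol, 0.5 kcal/mol from its barrier at B3LYP-D3(BJ)/def2-SVP; without the median added the miss is 0.8 kcal/mol; this step is one of the 155 steps counted.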